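We start at the board with the step as drawn and the groups around its reacting atoms: `CC(=O)[C:3](C)=[N+:5]=[N-:1].C/[N:6]=[CH:4]/CC(F)F>>CC(=O)[C@:3]1(C)[N:5]=[N:1][N:6](C)[C@@H:4]1CC(F)F`. C3 carries a methyl group and a carbonyl group, and N5 and N1 run out from it as a chain of two nitrogens. On the other molecule, C4 carries one hydrogen and a chain ending in two fluorines, and N6, double-bonded to C4, carries a methyl group. As drawn, from left to right, this step is a 1,3-dipolar cycloaddition of a diazo compound to an imine. Two bonds form, C3-C4 and N1-N6, so a ring of five atoms closes in the product. In that ring C3-N5 drops to a single bond, and C4-N6 drops to a single bond as well.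

The saddle point and the minima on both sides are optimised at B3LYP-D3(BJ)/def2-SVP, and the other levels we look at are single points on those structures. At that saddle point the reacting atoms form a ring of five atoms, and the carbonyl group on C3 is s-trans, its oxygen on the side of its bond to C3 away from the double bond C3-N5. How high is the barrier to this saddle point? How far does the number differ from level to level, and what becomes of the reaction energy?

Unless something else is named, barriers are counted from the separated molecules and given in electronic energy, in the gas phase, at B3LYP-D3(BJ)/def2-SVP. The climb to the saddle point comes out as a 19.3 kcal/mol barrier at B3LYP-D3(BJ)/def2-SVP in the gas phase, in electronic energy, above the separated molecules. For the step as a whole we have a reaction energy of -19.9 kcal/mol at B3LYP-D3(BJ)/def2-SVP in the gas phase, in electronic energy, between the separate, relaxed molecules of the two sides.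

Now we take B3LYP/6-31G(d) as a single point. Here the calculation has a 28.4 kcal/mol barrier at B3LYP/6-31G(d)//B3LYP-D3(BJ)/def2-SVP in the gas phase, in electronic energy, above the separated molecules. The whole step comes with a reaction energy of -9.1 kcal/mol at B3LYP/6-31G(d)//B3LYP-D3(BJ)/def2-SVP in the gas phase, in electronic energy, between the separate, relaxed molecules of the two sides. Against the level of the optimisation, from B3LYP-D3(BJ)/def2-SVP to B3LYP/6-31G(d)//B3LYP-D3(BJ)/def2-SVP the barrier, counted from the separated molecules, rises by 9.1 kcal/mol; both barriers are in electronic energy in the gas phase.

Next on the board is PBE0-D3(BJ)/def2-SVP, again as a single point. We write down an 18.4 kcal/mol barrier at PBE0-D3(BJ)/def2-SVP//B3LYP-D3(BJ)/def2-SVP in the gas phase, in electronic energy, above the separated molecules. Beside it goes a reaction energy of -27.9 kcal/mol at PBE0-D3(BJ)/def2-SVP//B3LYP-D3(BJ)/def2-SVP in the gas phase, in electronic energy, between the separate, relaxed molecules of the two sides. Against the level of the optimisation once more, from B3LYP-D3(BJ)/def2-SVP to PBE0-D3(BJ)/def2-SVP//B3LYP-D3(BJ)/def2-SVP the barrier, counted from the separated molecules, moves by 0.9 kcal/mol: the two values count as about the same; both barriers are in electronic energy in the gas phase.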